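Note to self, for the next time this step comes up: `CC[C:8](C)=[C:7]=O.COC(=O)OC[CH:1]=[O:3]>>CC[C@:8]1(C)[C:7](=O)[O:3][C@@H:1]1COC(=O)OC`. Reading the left side, C8 carries an ethyl group and a methyl group and is double-bonded to C7, which holds the terminal oxygen. In the partner, C1 carries one hydrogen and a methylene group, and that methylene links through an oxygen to the methyl carbonate group. O3 is the carbonyl oxygen on C1.

Two new bonds form, C8-C1 and C7-O3. C8-C7 drops to a single bond, and C1-O3 drops to a single bond. The product `CC[C@]1(C)C(=O)O[C@@H]1COC(=O)OC` has a four-membered ring. The step drawn here, read from left to right, is a [2+2] cycloaddition of a ketene with a carbonyl compound to a beta-lactone.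

The saddle point and the minima on both sides were optimised at B3LYP-D3(BJ)/def2-SVP, and every other level here is a single point on those geometries. How high is the barrier at each level? What does the reaction energy come to at each? And how far does each barrier sit from the one at the geometry's own level?

Barriers are counted from the separated molecules; unless something else is named they are given in electronic energy, in the gas phase, at B3LYP-D3(BJ)/def2-SVP. The starting value for this step is a barrier in electronic energy above the separated molecules at B3LYP-D3(BJ)/def2-SVP in the gas phase that comes to 19.2 kcal/mol. Going through the B3LYP levels, the calculation has a barrier in electronic energy above the separated molecules at B3LYP/6-31G(d)//B3LYP-D3(BJ)/def2-SVP in the gas phase that comes to 26.1 kcal/mol. Next comes a barrier in electronic energy above the separated molecules at B3LYP/def2-SVP//B3LYP-D3(BJ)/def2-SVP in the gas phase that comes to 27.5 kcal/mol. The triple-zeta basis brings a barrier in electronic energy above the separated molecules at B3LYP-D3(BJ)/def2-TZVP//B3LYP-D3(BJ)/def2-SVP in the gas phase that comes to 22.9 kcal/mol. Turning to M06-2X, this saddle point has a barrier in electronic energy above the separated molecules at M06-2X/6-31G(d)//B3LYP-D3(BJ)/def2-SVP in the gas phase that comes to 21.5 kcal/mol. The pair closes with a barrier in electronic energy above the separated molecules at M06-2X/def2-TZVP//B3LYP-D3(BJ)/def2-SVP in the gas phase that comes to 25.1 kcal/mol.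

Now the reaction energies, in the same order. The geometry's own level gives a reaction energy in electronic energy between the separate, relaxed molecules of the two sides at B3LYP-D3(BJ)/def2-SVP in the gas phase that comes to -36.2 kcal/mol. Next comes a reaction energy in electronic energy between the separate, relaxed molecules of the two sides at B3LYP/6-31G(d)//B3LYP-D3(BJ)/def2-SVP in the gas phase that comes to -29.1 kcal/mol. After that stands a reaction energy in electronic energy between the separate, relaxed molecules of the two sides at B3LYP/def2-SVP//B3LYP-D3(BJ)/def2-SVP in the gas phase that comes to -28.7 kcal/mol. The step then has a reaction energy in electronic energy between the separate, relaxed molecules of the two sides at B3LYP-D3(BJ)/def2-TZVP//B3LYP-D3(BJ)/def2-SVP in the gas phase that comes to -29.0 kcal/mol. For the M06-2X pair, there is a reaction energy in electronic energy between the separate, relaxed molecules of the two sides at M06-2X/6-31G(d)//B3LYP-D3(BJ)/def2-SVP in the gas phase that comes to -41.0 kcal/mol. Beside it stands a reaction energy in electronic energy between the separate, relaxed molecules of the two sides at M06-2X/def2-TZVP//B3LYP-D3(BJ)/def2-SVP in the gas phase that comes to -34.7 kcal/mol.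

Now the shifts of the barrier against the geometry's own level, again in that order. To begin with, going from B3LYP-D3(BJ)/def2-SVP to B3LYP/6-31G(d)//B3LYP-D3(BJ)/def2-SVP, in electronic energy in the gas phase, raises the barrier, counted from the separated molecules, by 6.9 kcal/mol. Taking the dispersion term on its own, at B3LYP-D3(BJ)/def2-SVP, in electronic energy, the D3(BJ) dispersion term lowers the barrier, counted from the separated molecules, by 8.3 kcal/mol. Next, going from B3LYP-D3(BJ)/def2-SVP to B3LYP-D3(BJ)/def2-TZVP//B3LYP-D3(BJ)/def2-SVP, in electronic energy in the gas phase, raises the barrier, counted from the separated molecules, by 3.7 kcal/mol. For this saddle point, going from B3LYP-D3(BJ)/def2-SVP to M06-2X/6-31G(d)//B3LYP-D3(BJ)/def2-SVP, in electronic energy in the gas phase, raises the barrier, counted from the separated molecules, by 2.3 kcal/mol. Finally, going from B3LYP-D3(BJ)/def2-SVP to M06-2X/def2-TZVP//B3LYP-D3(BJ)/def2-SVP, in electronic energy in the gas phase, raises the barrier, counted from the separated molecules, by 5.9 kcal/mol.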